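The step reads `[CoH:4]<-1(<-[CH:1](Cc2nc(-c3ccccc3)c([nH]2)-c2ccccc2)=[CH2:3]1)(<-[C-:2]#[O+])(<-[C-]#[O+])<-[C-]#[O+]>>[Co:4]([C@H:1]([CH3:3])Cc1nc(c(-c2ccccc2)[nH]1)-c1ccccc1)(<-[C-]#[O+])(<-[C-:2]#[O+])<-[C-]#[O+]`. C3-H4 forms while Co4-H4 and Co4-C3 turn into an agostic contact. An arrow marks a ligand atom that lends electrons to the metal, and arrows from neighbouring carbons stand for one side-on hold. The drawing shows an insertion of an alkene into a cobalt-hydrogen bond that gives the branched alkyl. The ligands on Co4 at the start include three carbon monoxide ligands. The remaining places on Co4 hold the hydride H4 and the alkene C1-C3, and C1 carries a methylene group leading to a diphenylimidazole. The alkene starts lined up with the bond from Co4 to H4. On Co4, C2 starts opposite H4, and at the end it stands beside H4. At the end H4 and C3 are held by Co4 in an agostic contact that is not drawn. The origin of both geometries and energies is OrbMol v2 (a neural network potential); OrbMol v2 imitates ωB97M-V/def2-TZVPD, and a small network trained at this level on similar steps corrected both geometries and energies. All three points were computed as singlets.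

The forecaster was given the drawing, the kind of step, the method and a note on the starting form, but no number. The forecaster counted a filled electron shell on the metal at the start and reasoned that the alkene, already in line with the metal-hydrogen bond, needed little reorganisation, with H4 only sliding across to C3 through a compact arrangement with C1 and Co4. It judged the cobalt-hydrogen bond in such hydrides weak and rather acidic, and reasoned that the strongly accepting carbonyl ligands, together with C2 opposite H4, loosened that bond further, which led it to expect a low barrier. It also noted the bulky substituent on C1 and expected the resulting secondary alkyl to crowd the metal and weaken the new cobalt-carbon bond. It regarded the product as electron-poor and reasoned that an agostic contact from the new methyl group, or a nearby contact from the side chain, recovered part of the loss. Weighing the strong new carbon-hydrogen bond against the lost side-on hold, it expected a step only modestly downhill. It pictured the saddle point as early to central and strongly agostic, with H4 staying near the metal and C3-H4 still long.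

Barriers are counted from the starting form, as gas-phase electronic energy. The path has a climb of 3.2 kcal/mol to the saddle point. The path started from a single initial conformer. One arrangement of the ligands was computed, and no other reactive group of the molecule was tested. The step ends 5.9 kcal/mol below its start, and a return barrier of 9.1 kcal/mol remains. Zero-point energy is missing from the electronic energies, while a hydrogen moves in this step.

Along the path the geometry reads as follows. C3-H4 is 1.65 Å at the saddle point and 1.16 Å after the step. Before the step Co4-H4 is 1.48 Å, at the transition state 1.50 Å, after the step 1.76 Å. Co4-C3 is 2.19 Å before the step, 2.12 Å at the transition state and 2.22 Å after the step. C1-C3 stands at 1.40 Å at the saddle point, against 1.36 Å before the step and 1.50 Å after the step. Co4-C1 passes from 2.09 Å in the transition structure to 1.96 Å after the step. At the transition state the angle Co4-H4-C3 comes to 84°, and the angle C1-Co4-H4 is 89° in the transition structure.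

The verdicts on the forecast follow. For the barrier the forecast stood at 6.0 kcal/mol, 2.8 kcal/mol too high, and the guess of -5.0 kcal/mol for end minus start came out 0.9 kcal/mol too high. For C3-H4 in the transition state the guess stood at 1.68 Å, 0.03 Å too long, and for Co4-H4 at the saddle the guess came to 1.56 Å, 0.06 Å too long. The drawing fixed which carbon ends on cobalt, and the calculation did not choose it.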